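If I carry one saddle point over to other levels of theory, how far does its barrier differ from level to level?

Good question. Let us stay with one step and begin at the drawing: `CC(C)(C)[C:3](/[CH:5]=[CH:9]\[CH:8]=[CH2:7])=[C:1]=O>>CC(C)(C)[C:3]1=[CH:5][CH:9]=[CH:8][CH2:7][C:1]1=O`. On the left, the tert-butyl group sits on C3, and C3 is the neighbour of C1, the carbon that carries the oxygen. C3 is double-bonded to C1, and C1 is double-bonded to that oxygen. From C3 a chain runs through C5, C9 and C8 to C7. C5, C9 and C8 each carry one hydrogen, and C7 is a methylene end with two.

On the right, C7 is joined to C1, so a ring closes, and as drawn it has six atoms: C1, C3, C5, C9, C8 and C7. C1-C7 is the new bond. C3-C5 and C9-C8 each rise to a double bond, while C1-C3, C5-C9 and C8-C7 each drop to a single bond. The tert-butyl group stays on C3, and the oxygen stays on C1.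

As drawn, from left to right, this step is a six-electron ring closure of a dienylketene to a cyclohexa-2,4-dienone.

The saddle point of this step and the minima on both sides were optimised at B3LYP-D3(BJ)/def2-SVP. Every other level is a single point on those geometries. What does PBE0-D3(BJ)/def2-SVP do to the barrier? What do ωB97M-V/def2-TZVP and ωB97X-D/def2-TZVP do? And how high does the barrier stand at each level?

Energies are given in electronic energy at B3LYP-D3(BJ)/def2-SVP in the gas phase, unless something else is named, and a barrier is counted from the reactant at its lowest located minimum.

Begin with the level that shares its basis set with the geometry's own. Going from B3LYP-D3(BJ)/def2-SVP to PBE0-D3(BJ)/def2-SVP//B3LYP-D3(BJ)/def2-SVP, in electronic energy in the gas phase, moves the barrier, counted from the reactant at its lowest located minimum, by 0.9 kcal/mol, which counts as about the same. The two remaining levels share a basis set with each other. Taking them in turn, going from B3LYP-D3(BJ)/def2-SVP to ωB97M-V/def2-TZVP//B3LYP-D3(BJ)/def2-SVP, in electronic energy in the gas phase, raises the barrier, counted from the reactant at its lowest located minimum, by 3.0 kcal/mol. Then, going from B3LYP-D3(BJ)/def2-SVP to ωB97X-D/def2-TZVP//B3LYP-D3(BJ)/def2-SVP, in electronic energy in the gas phase, raises the barrier, counted from the reactant at its lowest located minimum, by 3.9 kcal/mol.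

Now for the barriers themselves, level by level. On the geometries optimised at B3LYP-D3(BJ)/def2-SVP, the saddle point's and those of the minima on both sides, the barrier in electronic energy above the reactant at its lowest located minimum in the gas phase comes to 11.6 kcal/mol at B3LYP-D3(BJ)/def2-SVP, 10.7 kcal/mol at PBE0-D3(BJ)/def2-SVP, 14.6 kcal/mol at ωB97M-V/def2-TZVP and 15.5 kcal/mol at ωB97X-D/def2-TZVP.

Each level also yields a number for the whole step, from the left side of the drawing to the right. What does it come to? The calculation has a reaction energy of -28.3 kcal/mol in electronic energy between the separate, relaxed molecules of the two sides at B3LYP-D3(BJ)/def2-SVP in the gas phase. Next stands a reaction energy of -32.7 kcal/mol in electronic energy between the separate, relaxed molecules of the two sides at PBE0-D3(BJ)/def2-SVP//B3LYP-D3(BJ)/def2-SVP in the gas phase. Then comes a reaction energy of -28.3 kcal/mol in electronic energy between the separate, relaxed molecules of the two sides at ωB97M-V/def2-TZVP//B3LYP-D3(BJ)/def2-SVP in the gas phase. The remaining single point yields a reaction energy of -27.5 kcal/mol in electronic energy between the separate, relaxed molecules of the two sides at ωB97X-D/def2-TZVP//B3LYP-D3(BJ)/def2-SVP in the gas phase.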